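`F[B-:9](F)([CH2:4][CH:8]=[CH2:1])[N+:3](C1OCCO1)=[CH2:2]>>F[B:9](F)[N:3](C1OCCO1)[CH2:2][CH2:1][CH:8]=[CH2:4]` is the 1,3-dioxolan-2-yl member, and `COC(=O)C[N+:3]([B-:9](F)(F)[CH2:4][CH:8]=[CH2:1])=[CH2:2]>>COC(=O)C[N:3]([B:9](F)F)[CH2:2][CH2:1][CH:8]=[CH2:4]` is the (methoxycarbonyl)methyl member.

One class holds both reactions shown: taken from left to right as drawn, either one is a transfer of the allyl group from boron to the imine carbon within the adduct of an allylborane with an imine, over a ring of six, giving an aminoborane.

Both members share the same reacting atoms under the same labels: boron B9 with its two fluorine atoms, nitrogen N3, and the carbons C1, C2, C4 and C8. The left-hand side of each reaction is one molecule with two formal charges. B9 carries the negative charge and holds the allyl chain through C4, and that chain runs on through C8 to the terminal carbon C1. N3 carries the positive charge and is bonded to B9 and to the methylene carbon C2. The right-hand side of each reaction is one neutral aminoborane, in which N3 bears a butenyl chain through C2. C1-C2 forms and C4-B9 breaks. C8-C4 rises to a double bond, while C1-C8 and N3-C2 each drop to a single bond.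

The one changed group stands on N3, an atom whose bonds change, on both sides of each reaction. In the 1,3-dioxolan-2-yl member it is a five-membered ring with two oxygen atoms, joined to N3 through the ring carbon between those oxygens. In the (methoxycarbonyl)methyl member it is a methylene carbon joined to N3 and bearing a methyl ester group, whose oxygen atoms lie further off.

Only the medium changes; the reaction energies stay electronic and at B3LYP-D3(BJ)/def2-SVP; reactants and products keep their gas-phase structures, and the solvent model is applied to these in a single-point calculation; a reaction energy is, for both members, the difference between the reactant and the product, each at its lowest located minimum, left-hand side subtracted from right-hand side; lower means further towards the negative; at 1.0 kcal/mol or less apart, two reaction energies are too close to call.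

In the gas phase, -27.1 kcal/mol is computed as the reaction energy of the 1,3-dioxolan-2-yl member, -25.7 kcal/mol as that of the (methoxycarbonyl)methyl member, so that the 1,3-dioxolan-2-yl member lies 1.4 kcal/mol lower.

The reaction energies in a conductor-like polarizable continuum model of toluene are -24.7 kcal/mol (the 1,3-dioxolan-2-yl member) and -23.2 kcal/mol (the (methoxycarbonyl)methyl member), so that the 1,3-dioxolan-2-yl member lies 1.5 kcal/mol lower.

The difference, the (methoxycarbonyl)methyl member's reaction energy less the 1,3-dioxolan-2-yl member's, is itself a reaction energy: that of a formal exchange, the (methoxycarbonyl)methyl member's reaction run forwards and the 1,3-dioxolan-2-yl member's run backwards.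

The 1,3-dioxolan-2-yl member's reaction energy shifts by +2.4 kcal/mol between the gas phase and the conductor-like model of toluene; the (methoxycarbonyl)methyl member's shifts by +2.5 kcal/mol; with its sign, the difference is +1.4 kcal/mol before and +1.5 kcal/mol after the change, 0.1 kcal/mol apart.

For this class the count runs over 182 pairs, which draw on 134 reactions: by size, reaction energies shift by 3.0 kcal/mol in the median and differences change by 0.3 kcal/mol; eight in ten differences change by no more than 0.6 kcal/mol; a lower member is named in the gas phase in 102 pairs; in the conductor-like model of toluene that member stays lower in 95, gives way in none, and the call is too close in 7; this pair is one of the pairs counted for the class.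

For a pair of the class that was not counted, estimate the difference in the conductor-like model of toluene by the one in the gas phase; eight times out of ten the two lie within 0.6 kcal/mol; of the 102 ranked pairs the ranking survives in 95; one reaction energy alone shifts by 3.0 kcal/mol in the median, at least double the 0.3 kcal/mol of a difference; what is measured is the change of medium, not the error of the continuum model.

This pair's own difference changes by 0.1 kcal/mol between the two settings, within the rule's 0.6 kcal/mol; and the 1,3-dioxolan-2-yl member keeps the lower reaction energy from the gas phase to the conductor-like model of toluene.

How often such an estimate holds was counted on some computed cases of the class; for further cases it may hold less often.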